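Have a look at `Oc1[c:1]([c:3](-[c:6]2[c:5](ccc[cH:4]2)Cl)[c:2]2c(n1)[C@H]1C(C)(C)[C@@H]([CH2:8]2)C1)C#N`, compound P. Begin at the two methyl groups on the bridge carbon, go through the bridged ring system into the fused pyridine, pass the ring nitrogen and the hydroxyl-bearing carbon, then step along C1 to C3, where C3-C6 carries a chlorobenzene ring. Now take `[C:9]([c:16]1c(nc([cH:14][c:18]1-[c:11]1[cH:12]cc(c[c:10]1[Cl:15])Cl)-c1oc2c(c1)cccc2)OC)#N`, compound Q. Begin at the methoxy group, cross the pyridine nitrogen to the carbon holding the benzofuran, then step along C14 to C18, where C11-C18 carries a benzene ring with its chlorines.

In each the step is the passage of two joined aromatic rings through a common plane. At the moving part the pair share a good deal: each axis joins a pyridine carbon to a benzene carbon, with a cyano group on the pyridine side and a chlorine on the benzene side. Both energies and geometries rest on OrbMol v2, which is a neural network potential. They part on the remaining pyridine flank, which in compound P belongs to the fused ring system and in compound Q is an open ring position.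

Next to the axis of compound P, C1 bears a cyano group, C2 belongs to a fused ring, C4 bears a hydrogen and C5 bears a chlorine. At the top C2 of compound P faces C4 and C1 faces C5. The twist of one ring against the other of compound P reads 11° at the top, against about 80° at the outset and about 75° at the finish. On the edge where C2 of compound P faces C4, the closest contact at the top is H8···H4 at 1.67 Å. Counting starts at the starting minimum, in gas-phase electronic energy. Getting over takes a 40.1 kcal/mol barrier for compound P. One starting conformer of each molecule was followed. The end minus the start of compound P is 0.3 kcal/mol, too little to call one the lower.

Of the four atoms beside the axis of compound Q, C10 bears a chlorine, C12 bears a hydrogen, C16 bears a cyano group and C14 bears a hydrogen. Going through the plane brings C10 of compound Q past C14 and C12 past C16. At the top the twist about C11-C18 of compound Q comes to 0°; it is about 60° at the outset and about 60° at the finish. Where C10 of compound Q passes C14, the nearest approach is Cl15···H14 at 2.21 Å. Where C12 of compound Q passes C16, the nearest approach is H12···C9 at 2.04 Å. The second passage carries a barrier of 13.0 kcal/mol for compound Q. The end of compound Q lies at 0.0 kcal/mol against the start, which counts as level. The potential approximates ωB97M-V with def2-TZVPD. C11-C18 of compound Q reads 1.51 Å at the top, against 1.48 Å at the outset and 1.48 Å at the finish. One way over the top was computed per molecule, and others may exist. Now set the pair side by side. The barrier of compound P is 27.1 kcal/mol higher than that of compound Q. Compound P has its bridge and hydroxyl group, and compound Q has its methoxy group and benzofuran. The molecules differ in more than the groups beside the axis.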